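Take the bonds that have to be made and broken in `COc1ccc([C:1]2=[CH:9][C@H:6](C)[N:8]=[N:2][CH2:7]2)cc1>>COc1ccc([C:1](/[CH:9]=[CH:6]\C)=[CH2:7])cc1.[N:8]#[N:2]`. Which ones break? C6-N8 and C7-N2, the two bonds that hold the pair of nitrogen atoms to carbon. Which ones are made? No two atoms that stand apart in the reactant end up joined. The remaining change sits in the order of four bonds already drawn.

As drawn, from left to right, this step is a retro-Diels-Alder loss of dinitrogen from a 3,6-dihydropyridazine to a diene.

What are you looking at on the left? A six-membered ring of C1, C9, C6, N8, N2 and C7. Going round it, C1 and C9 share a double bond, C9 is joined to C6, C6 to N8, N8 and N2 share a double bond, N2 is joined to C7, and C7 is joined to C1. What sits at the reacting atoms? C1 carries a para-methoxyphenyl group. C9 bears one hydrogen. C6 is the stereocentre of the ring and bears a methyl group and one hydrogen. C7 is a methylene carbon with two hydrogens. N2 and N8 bear nothing beyond their ring bonds.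

And on the right? Two molecules, with the ring opened. N2 and N8 are now dinitrogen, and N2-N8 is a triple bond. The carbons form an open diene. C1-C7 rises to a double bond, with C7 now a methylene end. C6-C9 rises to a double bond, with its methyl group drawn cis to C1. C9-C1 drops to a single bond between the two double bonds.

In this class one molecule passes through the saddle point; level, geometries and harmonic frequencies: B3LYP-D3(BJ)/def2-SVP, gas phase; both barriers count from the reactant at its lowest located minimum. Added here is the change in zero-point energy, the energy that a molecule's vibrations keep even at absolute zero. This reaction's barrier: 14.6 kcal/mol in electronic energy, 12.7 kcal/mol with zero-point energy; the correction is -1.9 kcal/mol. Four in five of 337 counted reactions of the class show a correction from -2.0 kcal/mol to -1.6 kcal/mol, median -1.8 kcal/mol. Taking 1.8 kcal/mol off the electronic barrier of each of these reactions gave the one with zero-point energy to within 0.2 kcal/mol in at least four cases in five: the margin to keep. Here: 14.6 kcal/mol less 1.8 kcal/mol leaves 12.8 kcal/mol, against 12.7 kcal/mol computed: 0.1 kcal/mol apart, inside the margin.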